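`[CH:3]#[N+:2][S-:8].C[C:1](C)=[CH:6]CC#N>>C[C:1]1(C)[CH:3]=[N:2][S:8][C@@H:6]1CC#N`

`[CH:3]#[N+:2][S-:8].C[C:1](C)=[CH:6]C=O>>C[C:1]1(C)[CH:3]=[N:2][S:8][C@@H:6]1C=O`

The pair shown is made of two reactions of a single class: from left to right as drawn, a 1,3-dipolar cycloaddition of a nitrile sulfide to an alkene each time.

Both reactions have the same left-hand partner, the nitrile sulfide: a chain of C3, N2 and S8 with a hydrogen on C3, a formal plus charge on N2 and a formal minus charge on S8. The other partner in each case is an alkene whose C1 carries two methyl groups and is double-bonded to C6, and C6 carries one hydrogen and one further group. The right-hand side of each reaction is a single neutral molecule with a five-membered ring. Reading round that ring gives C1, C3, N2, S8, C6 and back to C1. Two new bonds stand on the right-hand side in both reactions: C3-C1 forms and S8-C6 forms. C1-C6 drops to a single bond. C3-N2, a triple bond on the left, stands as a double bond on the right, and the formal charges on N2 and S8 are gone. The one change between the reactions is the group on C6. In the cyanomethyl member it is a cyanomethyl group, a methylene carbon bearing a cyano group; in the formyl member it is a formyl group. On each side that group stands directly on C6, one of the atoms whose bonds change; on the right-hand side C6 is the ring carbon bonded to S8.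

Structures are not part of the comparison: reactants and products are those optimised at B3LYP-D3(BJ)/def2-SVP for both levels; reaction energies are ranked with their signs, the more negative being the lower, and not ranked at 1.0 kcal/mol or less apart; right-hand side less left-hand side, taken between the separate, relaxed molecules of the two sides: that is either member's reaction energy; the reaction energies compared are electronic ones, for the gas phase.

At M06-2X/def2-TZVP the reaction energy of the cyanomethyl member is -47.3 kcal/mol and that of the formyl member -44.1 kcal/mol: the cyanomethyl member is lower in reaction energy by 3.2 kcal/mol.

The cyanomethyl member has a reaction energy of -52.1 kcal/mol at ωB97M-V/def2-TZVP, the formyl member one of -49.1 kcal/mol, so that the cyanomethyl member lies 3.0 kcal/mol lower.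

Run the formyl member's reaction forwards and the cyanomethyl member's backwards, on paper: the energy of that exchange is the formyl member's reaction energy less the cyanomethyl member's.

On going from M06-2X/def2-TZVP to ωB97M-V/def2-TZVP the reaction energy of the cyanomethyl member shifts by -4.8 kcal/mol, the one of the formyl member by -5.0 kcal/mol; that takes the difference from +3.2 kcal/mol to +3.0 kcal/mol: a change of 0.2 kcal/mol.

From 621 reactions of this class 1,131 pairs were formed and counted: the median shift of a reaction energy is 6.0 kcal/mol in size, the median change of a difference 0.4 kcal/mol; eight in ten differences change by 0.8 kcal/mol or less; a lower member can be named at M06-2X/def2-TZVP in 890 pairs: at ωB97M-V/def2-TZVP the same member is lower in 823, the other in none, and the call is too close in 67; that count includes this pair.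

In the case of one more pair from this class, no correction is applied: the difference at M06-2X/def2-TZVP is taken over at ωB97M-V/def2-TZVP, and eight times out of ten that misses by 0.8 kcal/mol or less; the lower member stays the lower in 823 of 890 pairs that can be ranked; the 0.4 kcal/mol of a difference compares with 6.0 kcal/mol for a reaction energy on its own: at least double; agreement between the two settings is counted; the accuracy of either level is a separate matter.

The rule, applied to this pair, misses by 0.2 kcal/mol, within the 0.8 kcal/mol allowed; the ranking is the same both times: the cyanomethyl member lies lower at M06-2X/def2-TZVP and at ωB97M-V/def2-TZVP.

How often such an estimate holds was counted on some computed cases of the class; for further cases it may hold less often.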